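Let us take this one slowly. Begin at the reactant end of the path, before any bond has started to change, and read the whole step as drawn: `C1CCC([C@@H:9]2[N:4]=[CH:6][CH2:8]2)C1>>C1CCC(/[CH:9]=[N:4]/[CH:6]=[CH2:8])C1`. The step drawn here, read from left to right, is a four-electron ring opening of a 1-azetine.

What do you have on the left? A small ring with a nitrogen in it: four members, three carbons and one nitrogen. Walk round it with the labels. C9 is bonded to N4. N4 is bonded to C6 through C6-N4, the one double bond of the ring. C6 is bonded to C8, and C8 is bonded back to C9.

What stands on these atoms? C9 bears a cyclopentyl group and one hydrogen, and as drawn it is a stereocentre. N4 bears nothing beyond its two ring neighbours. C6 bears one hydrogen. C8 is a methylene carbon with two hydrogens. The cyclopentyl group is the one substituent on the ring, and its five carbons look the same on both sides of the arrow.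

What do you have on the right? An open chain, with C9, N4, C6 and C8 in a row and the cyclopentyl group still on C9. Does any hydrogen move? No: C9 keeps its one, C6 keeps its one, and C8 keeps its two, now as a methylene end. C9 is no longer a stereocentre, for it is now a carbon of a double bond.

Which bonds change? Take them one at a time. C8-C9 breaks, and this is the one bond lost in the step. C8-C6 rises to a double bond. N4-C9 rises to a double bond. C6-N4 drops to a single bond. Now count the double bonds: one on the left, two on the right. The chain has a carbon-nitrogen double bond at the end that carries the cyclopentyl group, a carbon-carbon double bond at the methylene end, and the single bond C6-N4 between them. Every bond of the chain was already a bond of the ring. Four bonds, then, carry the whole change from ring to chain.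

Energies are electronic, at B3LYP-D3(BJ)/def2-SVP in the gas phase, counted from the minimum at the reactant end of the path; how far a bond has come means the share made of its change in Wiberg bond order between the path's two ends. 30.0 kcal/mol up to the saddle point, -10.7 kcal/mol from end to end of the path. The saddle point in numbers: C8-C9 2.11 Å (bond order 0.58). The 284 steps of its class, computed alike, have a median of 46% for how far the breaking bond has come at the saddle point, and eight of ten lie between 44% and 50%; here it is 44%: this step lies at the lower edge of that span, within a point of its end. Of these steps the half with a reaction energy of -6.2 kcal/mol or under has its saddle points at a median of 45%, the other half at 47%: in this class the bonds have come less far at the saddle points of the more downhill steps; this step is of the more downhill half. Three classes computed alike, in the order of their median reaction energies, each with that median and with the median of how far the bonds have come at its saddle points: an epoxidation of an alkene by a peracid (the Prilezhaev reaction), 120 steps: -52.6 kcal/mol, 28%; a 1,3-dipolar cycloaddition of an azide to an alkene, 434 steps: -21.0 kcal/mol, 35%; this step's class, 284 steps: -6.2 kcal/mol, 46%. Within 4 points of the median of this step's class: there lie eight of ten or more of its steps, and so much a next step of the class has to allow for; less far the more downhill that next step is.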